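Study notes on a one-group change. Both alkenes meet the same molecule, `[N-]=[N+]=O`. The acetoxy member runs as `[N-:6]=[N+:2]=[O:5].CC(=O)O[CH:7]=[C:9](C)C>>CC(=O)O[C@@H:7]1[N:6]=[N:2][O:5][C:9]1(C)C`. The methoxycarbonyl member runs as `[N-:6]=[N+:2]=[O:5].COC(=O)[CH:7]=[C:9](C)C>>COC(=O)[C@H:7]1[N:6]=[N:2][O:5][C:9]1(C)C`. C9 carries two methyl groups in each alkene, and C7 carries one hydrogen and the varied group. The acetoxy group is tied to C7 through an oxygen, and the methoxycarbonyl group through its carbonyl carbon. O5-C9 forms and N6-C7 forms in the same step, and the product ring has five atoms. The change therefore sits directly on an atom that gains a bond.

The forecaster reasoned that O5 was the nucleophilic end of the molecule and N6 the electrophilic end. It reasoned that the ester would make C9 electrophilic and would take up the charge developing at C7. In the forecaster's view the acetoxy alkene was mismatched, since C9 would be its nucleophilic carbon and would still have to bond to O5. The forecaster expected the methoxycarbonyl member to have the lower barrier, and it guessed a size for the gap.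

Unless something else is named, barriers are counted from the separated molecules and given in electronic energy, in the gas phase, at ωB97M-V/def2-TZVP//B3LYP-D3(BJ)/def2-SVP. The blind forecast that the methoxycarbonyl member would have the lower barrier holds: the barrier in electronic energy above the separated molecules at ωB97M-V/def2-TZVP//B3LYP-D3(BJ)/def2-SVP in the gas phase for the methoxycarbonyl member, 28.7 kcal/mol, is lower than that for the acetoxy member, 30.0 kcal/mol. On the size of the gap, the blind forecast of 3.0 kcal/mol for the gap by which the methoxycarbonyl member would lie below the other, both barriers taken in electronic energy above the separated molecules at ωB97M-V/def2-TZVP//B3LYP-D3(BJ)/def2-SVP in the gas phase, came out 1.7 kcal/mol too large, which counts as a hit. Going from one member to the other, the barrier in electronic energy above the separated molecules at ωB97M-V/def2-TZVP//B3LYP-D3(BJ)/def2-SVP in the gas phase of the acetoxy member lies 1.3 kcal/mol above that of the methoxycarbonyl member. The barrier in electronic energy above the separated molecules at B3LYP-D3(BJ)/def2-SVP in the gas phase for the methoxycarbonyl member, 24.3 kcal/mol, and that for the acetoxy member, 24.8 kcal/mol, are about the same.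

Now the transition states. The varied group sits on C7. N6-C7 is the bond to ask about next, along with how far the forming bonds have come. A note for later: by bond order is meant the Wiberg bond order in the IAO basis, at B3LYP-D3(BJ)/def2-SVP. The two members are about the same in the N6-C7 distance and the mean share of their change in bond order that the two forming bonds have made, all at the transition state.

The other forming bond, O5-C9, sits on the carbon with the two methyl groups. Setting the two saddle points side by side, O5-C9 at the transition state of the methoxycarbonyl member, 2.03 Å, is shorter than that bond at the transition state of the acetoxy member, 2.12 Å. As for how evenly the two bonds change, the synchronicity at the transition state of the acetoxy member, 0.87, is smaller than that at the transition state of the methoxycarbonyl member, 0.93.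

Where does the step end? For the two ring products, the reaction energy in electronic energy between the separate, relaxed molecules of the two sides at ωB97M-V/def2-TZVP//B3LYP-D3(BJ)/def2-SVP in the gas phase for the acetoxy member, -14.2 kcal/mol, is lower than that for the methoxycarbonyl member, -8.7 kcal/mol.

Does the O5-C9 distance at the transition state go along with the barrier here?

In this pair the lower barrier in electronic energy above the separated molecules at ωB97M-V/def2-TZVP//B3LYP-D3(BJ)/def2-SVP in the gas phase goes with the shorter O5-C9 distance at the transition state.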